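`Cl[c:2]1o[cH:5][cH:9][cH:3]1.c1csc([CH:7]=[O:4])c1>>Cl[C@:2]12O[C@H:5]([CH:9]=[CH:3]1)[C@H:7](c1cccs1)[O:4]2`

`CO[c:2]1o[cH:5][cH:9][cH:3]1.c1csc([CH:7]=[O:4])c1>>CO[C@@:2]12O[C@@H:5]([CH:9]=[CH:3]1)[C@@H:7](c1cccs1)[O:4]2`

The two reactions shown share their class: either one, taken from left to right as drawn, is a hetero-Diels-Alder reaction of a diene with a heterodienophile.

One group is swapped between these two reactions: the chloro member carries a chloro group on C2, and the methoxy member carries a methoxy group on that same atom. The left-hand side of each reaction holds two separate molecules. One is a furan ring bearing that group, with C2 and C5 attached to the ring oxygen and C3 and C9 between them. The other is a thiophene ring bearing an aldehyde, whose carbon is C7 and whose oxygen is O4. The right-hand side of each holds a single bridged molecule. Two bonds are new in both members: C5-C7 and C2-O4. C7-O4 drops to a single bond, and so do C5-C9 and C3-C2, while C9-C3 rises to a double bond. The new bonds close a six-membered ring through C2, C3, C9, C5, C7 and O4, and the furan oxygen spans C2 and C5 as a one-atom bridge. The swapped group sits directly on an atom whose bonds change, on both sides. On the left-hand side, C2 is a furan carbon; on the right-hand side, it is a bridgehead holding the group, the ring oxygen, O4 and C3.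

Lower means further towards the negative; at 1.0 kcal/mol or less apart, two reaction energies are too close to call; for both members the reaction energy is taken between the separate, relaxed molecules of the two sides, right-hand side less left-hand side; neither the kind of energy nor the medium changes: each number is an electronic reaction energy in the gas phase; reactants and products keep the structures optimised at B3LYP-D3(BJ)/def2-SVP, at whichever level their energy is computed.

At M06-2X/def2-TZVP, 6.0 kcal/mol is computed as the reaction energy of the chloro member, 0.4 kcal/mol as that of the methoxy member: a difference of 5.6 kcal/mol, and the methoxy member lies lower.

Taken at ωB97M-V/def2-TZVP, the reaction energy is 3.1 kcal/mol in the chloro member's case and -2.4 kcal/mol in the methoxy member's; the methoxy member's reaction energy is the lower of the two, by 5.5 kcal/mol.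

The difference, the methoxy member's reaction energy less the chloro member's, is itself a reaction energy: that of a formal exchange, the methoxy member's reaction run forwards and the chloro member's run backwards.

The step from M06-2X/def2-TZVP to ωB97M-V/def2-TZVP changes the reaction energy of the chloro member by -2.9 kcal/mol and that of the methoxy member by -2.8 kcal/mol; that takes the difference from -5.6 kcal/mol to -5.5 kcal/mol: a change of 0.1 kcal/mol.

Within the class (527 counted pairs from 530 reactions), this change of level shifts a reaction energy by 0.7 kcal/mol and the difference within a pair by 0.2 kcal/mol, median sizes; in eight pairs out of ten the difference changes by at most 0.5 kcal/mol; 373 pairs can be ranked at M06-2X/def2-TZVP, and at ωB97M-V/def2-TZVP the ranking is unchanged in 354, reversed in none and lost, as too close, in 19; that count includes this pair.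

If a further pair from the class is to be judged, carry the difference at M06-2X/def2-TZVP over unchanged; eight times out of ten the difference at ωB97M-V/def2-TZVP lies within 0.5 kcal/mol of that; in 354 of the 373 ranked pairs the lower member stays the same; single reaction energies are shifted at least twice as much, 0.7 kcal/mol against 0.2 kcal/mol in the median; the counts compare one setting with the other and give no verdict on either level.

For this pair the rule is off by 0.1 kcal/mol, a miss within the 0.5 kcal/mol that covers eight pairs in ten; and the methoxy member keeps the lower reaction energy from M06-2X/def2-TZVP to ωB97M-V/def2-TZVP.

How often such an estimate holds was counted on some computed cases of the class; for further cases it may hold less often.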